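An isobutyl group sits on the ketone carbon of one partner and a trifluoromethyl group on the aldehyde carbon of the other: `CC(C)C[C:5](=[O:10])[CH:2]=[C:3]=[O:7].FC(F)(F)[CH:1]=[O:8]>>CC(C)C[C:5]1=[CH:2][C:3](=[O:7])[O:8][C@H:1](C(F)(F)F)[O:10]1`. As drawn, from left to right, this step is a [4+2] cycloaddition of an alpha-oxoketene with a carbonyl compound to a 1,3-dioxin-4-one.

On the left, `CC(C)C[C:5](=[O:10])[CH:2]=[C:3]=[O:7]` carries C5, a ketone carbon double-bonded to O10 and bearing the isobutyl group. Next to it stands C2, which has one hydrogen and is double-bonded to C3, and C3 is double-bonded to O7, the ketene end of the molecule. The other molecule, `[O:8]=[CH:1]C(F)(F)F`, is trifluoroacetaldehyde: C1 has one hydrogen, the trifluoromethyl group and a double bond to O8. On the right stands `CC(C)C[C:5]1=[CH:2][C:3](=[O:7])[O:8][C@H:1](C(F)(F)F)[O:10]1`, a single molecule with a six-membered ring that holds two oxygens. Two bonds form: O10-C1 joins the ketone oxygen to the aldehyde carbon, and C3-O8 joins the ketene carbon to the aldehyde oxygen. No link between two atoms is gone outright. O10-C5 drops to a single bond, C2-C3 drops to a single bond, and C1-O8 drops to a single bond. C5-C2 rises to a double bond. C1 now has two oxygens on it, O8 and O10, along with its hydrogen and the trifluoromethyl group, and it is drawn with a defined handedness. C5 now bears O10, the isobutyl group and the double bond to C2, and C3 is a carbonyl carbon bearing O8.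

One set of geometries, optimised at B3LYP-D3(BJ)/def2-SVP, serves both levels; electronic energies in the gas phase are used throughout; by reaction energy is meant the difference between the separate, relaxed molecules of the two sides. From B3LYP-D3(BJ)/def2-SVP to B3LYP-D3(BJ)/def2-TZVP this step's reaction energy goes from -36.6 kcal/mol to -26.9 kcal/mol: the reaction energy shifts by +9.7 kcal/mol. In this class, with 473 steps counted, the median shift is +7.6 kcal/mol and eight of ten fall between +6.4 kcal/mol and +9.2 kcal/mol; this step, one of those counted, lies over that span. For a further step of this class, add 7.6 kcal/mol to the value at B3LYP-D3(BJ)/def2-SVP, and the result estimates that step's reaction energy at B3LYP-D3(BJ)/def2-TZVP, usually to within 1.6 kcal/mol, that span's farthest reach from its median; such a margin covers the move from one level to the other and says nothing of the error left at the second. On this step: -36.6 kcal/mol plus 7.6 kcal/mol gives -29.0 kcal/mol; the value computed at B3LYP-D3(BJ)/def2-TZVP is -26.9 kcal/mol, 2.1 kcal/mol away, outside the margin.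

How often such an estimate holds was counted on some computed cases of the class; for further cases it may hold less often.

B3LYP-D3(BJ)/def2-TZVP puts this step's reaction energy too high: on the same geometries ωB97M-V/def2-TZVP gives -33.3 kcal/mol.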